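`[CH2:4]=[CH:5][CH:3]=[CH2:2].c1cncc(C[CH:1]=[O:8])c1`

C1 is the aldehyde carbon: it is double-bonded to O8, carries one hydrogen, and holds a methylene group that leads to a pyridine ring. The diene has no substituent on C4, C5, C3 or C2. The whole step as drawn: `[CH2:4]=[CH:5][CH:3]=[CH2:2].c1cncc(C[CH:1]=[O:8])c1>>c1cncc(C[C@H:1]2[CH2:4][CH:5]=[CH:3][CH2:2][O:8]2)c1`.

As drawn, from left to right, this step is a hetero-Diels-Alder reaction of a diene with a heterodienophile.

Reading the drawing: C4-C1 and C2-O8 form, and the new six-membered ring contains O8. C1-O8 drops to a single bond. C4-C5 and C3-C2 drop to single bonds as well, while C5-C3 rises to a double bond. The path here is the exo one, and the reacting atoms form a ring of six at the transition state.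

What to expect from the structures alone? One would expect the alkyl substituent on C1 to push a little electron density into the carbonyl. That substituent should also get in the way at the carbon that must bond to C4. Both effects should raise the barrier above that of the simplest aldehyde. The forecaster judged the remote pyridine nitrogen to have only a small effect. The forecaster reasoned that the unsubstituted diene brought no strong donor to pair with a weak acceptor. It reasoned that the orbital gap would be fairly large.

For the energy of the whole step, the forecaster reasoned that three pi bonds would be traded for two sigma bonds and a new carbon-carbon pi bond. It expected less gain than in an all-carbon ring closure because the carbonyl pi bond was strong. The forecaster concluded that the step would be clearly downhill but not dramatically exothermic.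

Now the numbers. What follows is electronic energy at ωB97M-V/def2-TZVP on geometries from B3LYP-D3(BJ)/def2-SVP in the gas phase, with each barrier counted from the separated molecules, wherever nothing else is named. The calculation gives a 24.5 kcal/mol barrier at ωB97M-V/def2-TZVP//B3LYP-D3(BJ)/def2-SVP in the gas phase, in electronic energy, above the separated molecules. On the barrier itself, the blind forecast of 30.0 kcal/mol for the barrier in electronic energy above the separated molecules at ωB97M-V/def2-TZVP//B3LYP-D3(BJ)/def2-SVP in the gas phase turned out 5.5 kcal/mol too high.

The separated molecules are one starting point, and the complex that the partners form is another. The second zero gives a 27.3 kcal/mol barrier at ωB97M-V/def2-TZVP//B3LYP-D3(BJ)/def2-SVP in the gas phase, in electronic energy, above the complex of the two partners. How far apart do the two zeros lie? Counted from the complex of the two partners the barrier in electronic energy at B3LYP-D3(BJ)/def2-SVP in the gas phase is 4.0 kcal/mol higher than counted from the separated molecules. The depth of the complex is no sharp number here: in a double-zeta basis close partners borrow each other's basis functions, and that lowers both the complex and the transition state by a few kcal/mol against the separated molecules.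

Next question: what happens when the structures stay put and the level changes? One set of structures, the saddle point and the minima on both sides as optimised at B3LYP-D3(BJ)/def2-SVP, gives a barrier in electronic energy above the separated molecules in the gas phase of 18.6 kcal/mol at B3LYP-D3(BJ)/def2-SVP, 22.5 kcal/mol at B3LYP-D3(BJ)/def2-TZVP, 19.4 kcal/mol at PBE0-D3(BJ)/def2-TZVP, 22.0 kcal/mol at ωB97X-D/def2-SVP and 24.5 kcal/mol at ωB97M-V/def2-TZVP. Each shift is taken against the level of the geometries. From B3LYP-D3(BJ)/def2-SVP to B3LYP-D3(BJ)/def2-TZVP//B3LYP-D3(BJ)/def2-SVP the barrier, counted from the separated molecules, rises by 3.9 kcal/mol; both barriers are in electronic energy in the gas phase. Then, from B3LYP-D3(BJ)/def2-SVP to ωB97X-D/def2-SVP//B3LYP-D3(BJ)/def2-SVP the barrier, counted from the separated molecules, rises by 3.4 kcal/mol; both barriers are in electronic energy in the gas phase. Last, from B3LYP-D3(BJ)/def2-SVP to PBE0-D3(BJ)/def2-TZVP//B3LYP-D3(BJ)/def2-SVP the barrier, counted from the separated molecules, moves by 0.8 kcal/mol: the two values count as about the same; both barriers are in electronic energy in the gas phase.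

Where does the step lead? The path ends at a reaction energy of -26.0 kcal/mol at ωB97M-V/def2-TZVP//B3LYP-D3(BJ)/def2-SVP in the gas phase, in electronic energy, between the minima at the two ends of the path. The geometry's own level gives a reaction energy of -24.5 kcal/mol at B3LYP-D3(BJ)/def2-SVP in the gas phase, in electronic energy, between the minima at the two ends of the path. The separated molecules give a reaction energy of -28.8 kcal/mol at ωB97M-V/def2-TZVP//B3LYP-D3(BJ)/def2-SVP in the gas phase, in electronic energy, between the separate, relaxed molecules of the two sides. The blind forecast of -22.0 kcal/mol for the reaction energy in electronic energy between the separate, relaxed molecules of the two sides at ωB97M-V/def2-TZVP//B3LYP-D3(BJ)/def2-SVP in the gas phase turned out 6.8 kcal/mol too high.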